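I start with what the forecaster could see. It had the two structures, the list of bonds that change, the method and the medium. It had no energy, no length and no bond order from the calculation.

The reactant is `[H]/[N:3]=[CH:5]\[C:7](C)=[C:6](\N)O`. I read the chain. N3 is doubly bonded to C5. C5 is singly bonded to C7, which carries a methyl group. C7 is doubly bonded to C6, and C6 carries an amino group and a hydroxyl group. The product is `C[C:7]1=[CH:5][NH:3][C:6]1(N)O`. Here N3 and C6 are joined, so a ring of four atoms has closed. I commit to the bookkeeping. C6-N3 forms. C6-C7 drops to a single bond. C7-C5 rises to a double bond. C5-N3 drops to a single bond. N3 keeps its hydrogen throughout. The four reacting atoms are the four ring atoms.

Now the forecast. The forecaster reasoned that the two ends of the chain must twist toward each other to join. It thought that a small unsaturated ring would lie well above the open chain in energy. The closure should therefore be a hard one, with a high barrier. The forecaster judged that the amino and hydroxyl groups on the terminal carbon would polarize the chain somewhat, but it thought that this would change the cost only slightly. The methyl group was thought to be a spectator. The forecaster argued that a costly product should pull the transition state toward itself. The transition state was expected to be late and already ring-like. The distance between the two joining atoms should then be well contracted at that point.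

Next, the calculation. I look at geometry before energy. The saddle point has a single imaginary frequency of 580i cm-1. As for the course of the changes, along the path the bonds change in one stage. The calculation gives C6-N3 at 2.22 Å at the transition state, and then C6-N3 at 1.54 Å at the product end of the path.

How far have the bonds gone? One convention is needed here: by bond order is meant the Wiberg bond order in the IAO basis, by charge the IAO charge, at B3LYP-D3(BJ)/def2-SVP. The calculation gives C6-N3 with a bond order of 0.39 at the transition state and C6-C7 with a bond order of 1.04. Along the rest of the chain it gives C7-C5 with a bond order of 1.68 and C5-N3 with a bond order of 1.24. On the new bond, C6-N3 has covered 40% of the way to its product bond order.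

What about the charges on the two joining atoms? The calculation puts -0.48 e on N3 at the reactant end of the path and 0.35 e on C6. At the saddle point it puts -0.63 e on N3 at the transition state and 0.40 e on C6.

Now I need energies, and a convention for them: unless something else is named, an energy here is an electronic energy at ωB97M-V/def2-TZVP on geometries from B3LYP-D3(BJ)/def2-SVP in the gas phase, and a barrier is counted from the minimum at the reactant end of the path. For the closure the calculation gives a reaction energy of 17.8 kcal/mol in electronic energy between the minima at the two ends of the path at ωB97M-V/def2-TZVP//B3LYP-D3(BJ)/def2-SVP in the gas phase. For the climb it gives a barrier of 46.2 kcal/mol in electronic energy above the minimum at the reactant end of the path at ωB97M-V/def2-TZVP//B3LYP-D3(BJ)/def2-SVP in the gas phase.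

I go through the guesses one by one. On the distance: the blind forecast of 2.00 Å for C6-N3 at the transition state came out 0.22 Å too short. On where the saddle point lies: the blind forecast that the transition state would be late does not hold: the saddle point is central. On the height: the blind forecast of 39.0 kcal/mol for the barrier in electronic energy above the minimum at the reactant end of the path at ωB97M-V/def2-TZVP//B3LYP-D3(BJ)/def2-SVP in the gas phase came out 7.2 kcal/mol too low.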